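Student: When these two molecules react, where does the transition state lie, and how high is the barrier to it?

Tutor: A good place to begin is the reactant end, with both structures drawn out in front of us and the reaction written whole: `CCC(=O)[N-:9][N+:4](C)=[CH2:7].FC[C:1]#[CH:3]>>CCC(=O)[N:9]1[N:4](C)[CH2:7][C:1](CF)=[CH:3]1`

In the first partner, `[CH2:7]=[N+:4](C)[N-:9]C(=O)CC`, N9 carries the negative formal charge and also the carbonyl group with its ethyl chain. N9 is bonded to N4, which carries the positive formal charge and a methyl group, and N4 is double-bonded to the methylene end C7. The other partner, `[CH:3]#[C:1]CF`, is a terminal alkyne: C3 bears the hydrogen, and C1 bears the fluoromethyl group.

The step drawn here, read from left to right, is a 1,3-dipolar cycloaddition of an azomethine imine to an alkyne.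

Now read the labels across the arrow. C7 ends up bonded to C1, and N9 ends up bonded to C3, so two bonds form: C7-C1 and N9-C3. C7-N4 drops to a single bond. The triple bond C1-C3 drops to a double bond, and C1 keeps the fluoromethyl group while C3 keeps its hydrogen. The two nitrogens stay joined to each other. The molecule drawn on the right holds a five-membered ring and carries no formal charges.

That much anyone can read from the drawing. The rest calls for the calculation. For the numbers that come next, energies are given in electronic energy at B3LYP-D3(BJ)/def2-SVP in the gas phase and a barrier is counted from the complex of the two partners, unless something else is named. Likewise, the bond orders are of Wiberg's kind, in the IAO basis and the charges are IAO charges.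

Where does the transition state lie? The transition state comes at 37% of the stretch of the path in which the bonds change. Look there at C7 and C1, and at N9 and C3: once 37% of the stretch of the path in which the bonds change lies behind, the electronic energy at B3LYP-D3(BJ)/def2-SVP in the gas phase has come to 9.2 kcal/mol above the complex of the two partners; C7-C1 measures 2.35 Å (bond order 0.24), N9-C3 measures 2.22 Å (0.27).

How high is that barrier? The calculation puts it at a barrier of 9.2 kcal/mol at B3LYP-D3(BJ)/def2-SVP in the gas phase, in electronic energy, above the complex of the two partners. Beside it stands a barrier of 11.9 kcal/mol at ωB97M-V/def2-TZVP//B3LYP-D3(BJ)/def2-SVP in the gas phase, in electronic energy, above the complex of the two partners.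

Is this transition state early or late? Early or late is judged here by the bond orders: on average the two forming bonds have come 24% of their way at the transition state (early under 40%, late over 60%), which makes it early; the place on the way, in per cent of the stretch, is a second measure.

The path has a single stage.

Now look once more at C7 and C1, and at N9 and C3: once 100% of the stretch of the path in which the bonds change lies behind, the electronic energy at B3LYP-D3(BJ)/def2-SVP in the gas phase has come to 45.4 kcal/mol below the complex of the two partners; C7-C1 measures 1.53 Å (bond order 0.97), N9-C3 measures 1.49 Å (1.02).

The point at 100% of that stretch is not the path's end: its energy stands 14.0 kcal/mol above the minimum at the product end of the path. Over the path as a whole, the step has a -59.4 kcal/mol reaction energy at B3LYP-D3(BJ)/def2-SVP in the gas phase, in electronic energy, between the minima at the two ends of the path.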